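`C1CO[B:7]([CH2:4][CH:1]=[CH2:2])O1.C1CC1[CH:6]=[O:9]`

Six atoms make up the ring in which everything happens at the saddle point: C2, C1, C4, B7, O9 and C6, and the calculation finds this ring in a boat shape. The allyl boronate `C1CO[B:7]([CH2:4][CH:1]=[CH2:2])O1` brings four of them, the cyclopropyl aldehyde `C1CC1[CH:6]=[O:9]` brings the carbonyl pair. Reading round the ring from the drawn structures, C2-C6 forms and B7-O9 forms, while C4-B7 breaks. The allyl double bond moves over: C2-C1 drops to a single bond and C1-C4 rises to a double bond. The carbonyl bond O9-C6 drops to a single bond, and what comes out is the borate ester of the homoallylic alcohol, `C1CO[B:7]([O:9][C@@H:6](C2CC2)[CH2:2][CH:1]=[CH2:4])O1`, with the cyclopropyl group on the new stereocentre C6.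

That is the step as anyone can draw it. What a bench chemist wants from the computation is the height of the hill, and here a practical question comes up. How high is the barrier, and how much does the answer depend on the level that is asked? The saddle point and the minima on both sides were optimised once, and every other level is a single point on those geometries. A word on conventions before any energy: the level is B3LYP-D3(BJ)/def2-SVP in the gas phase and the energies are given in electronic energy, unless something else is named; a barrier is counted from the separated molecules.

Now the shifts, taken level by level. The plain variant comes by way of the dispersion term: at B3LYP-D3(BJ)/def2-SVP, in electronic energy, the D3(BJ) dispersion term lowers the barrier, counted from the separated molecules, by 8.8 kcal/mol. Turning to the next family of levels, set against B3LYP-D3(BJ)/def2-SVP, M06-2X/6-311+G(d,p)//B3LYP-D3(BJ)/def2-SVP raises the barrier, counted from the separated molecules, by 4.5 kcal/mol, both in electronic energy in the gas phase. With the other basis set, set against B3LYP-D3(BJ)/def2-SVP, M06-2X/def2-TZVP//B3LYP-D3(BJ)/def2-SVP raises the barrier, counted from the separated molecules, by 4.3 kcal/mol, both in electronic energy in the gas phase. For the remaining level, set against B3LYP-D3(BJ)/def2-SVP, ωB97X-D/6-311+G(d,p)//B3LYP-D3(BJ)/def2-SVP raises the barrier, counted from the separated molecules, by 8.5 kcal/mol, both in electronic energy in the gas phase.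

What, then, are the barriers themselves? For this one saddle point, on the geometries optimised at B3LYP-D3(BJ)/def2-SVP, the saddle point's and those of the minima on both sides, the barrier in electronic energy above the separated molecules in the gas phase comes to 8.9 kcal/mol at B3LYP-D3(BJ)/def2-SVP, 17.7 kcal/mol at B3LYP/def2-SVP, 13.5 kcal/mol at M06-2X/6-311+G(d,p), 13.3 kcal/mol at M06-2X/def2-TZVP and 17.4 kcal/mol at ωB97X-D/6-311+G(d,p).

What does the step give back once the new bonds are made? The geometry's own level yields a reaction energy of -40.3 kcal/mol in electronic energy between the separate, relaxed molecules of the two sides at B3LYP-D3(BJ)/def2-SVP in the gas phase. Leaving out the dispersion term, one finds a reaction energy of -34.9 kcal/mol in electronic energy between the separate, relaxed molecules of the two sides at B3LYP/def2-SVP//B3LYP-D3(BJ)/def2-SVP in the gas phase. The two single points that share a name give a reaction energy of -40.2 kcal/mol in electronic energy between the separate, relaxed molecules of the two sides at M06-2X/6-311+G(d,p)//B3LYP-D3(BJ)/def2-SVP in the gas phase and a reaction energy of -41.0 kcal/mol in electronic energy between the separate, relaxed molecules of the two sides at M06-2X/def2-TZVP//B3LYP-D3(BJ)/def2-SVP in the gas phase. The remaining single point has a reaction energy of -36.7 kcal/mol in electronic energy between the separate, relaxed molecules of the two sides at ωB97X-D/6-311+G(d,p)//B3LYP-D3(BJ)/def2-SVP in the gas phase.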